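Here is the structure, read from the acid end: `[CH2:3]1[CH:2]([CH2:6][CH2:7][N:4]([C:9](=O)[CH:8]2CCC3(CC2)CCN(CC(O)=O)CC3)[CH2:5]1)[CH:1]1CCCCC1`

The carboxylic acid sits on a methylene, and that methylene sits on the nitrogen of a piperidine. The carbon opposite that nitrogen is a spiro centre shared with a cyclohexane, and across this cyclohexane C8 carries the carbonyl carbon C9. C9 is bonded to N4, the nitrogen of another piperidine, whose ring runs N4, C5, C3, C2, C6, C7 and back to N4, with the cyclohexyl group C1 on C2. That ring, C7-C6-C2-C3-C5-N4, is the moving part. The motion is a piperidine ring leaving its chair. The acid end and the spiro unit ride along as passengers. The neural network potential OrbMol v2 produced both geometries and energies.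

The forecaster began at N4: conjugation with the carbonyl at C9 made that nitrogen nearly planar, leaving a slightly flattened chair whose torsions around N4 were already partly eclipsed. From that the forecaster reasoned that the chair had less to lose on distortion, putting both the barrier and the final energy a little below those of the all-carbon ring. A half-chair-like transition state seemed to suit the amide by holding the planar nitrogen in its flattened segment, with most of the cost coming from eclipsing along C6-C2 and C2-C3 while C5 and C7 adjusted. The cyclohexyl group C1 was judged able to stay pseudo-equatorial in the twist-boat, adding only a modest gauche penalty, though it stiffened the branched C2 corner and offset part of the amide's saving. The acyl group and C8 pressed on the hydrogens of C5 and C7, and the forecaster gave twisting little net effect there. The remote acid and spiro piperidine were set aside on the assumption that they did not fold. On that reasoning the forecaster committed to a figure for the barrier and another for the twist-boat above the chair.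

Now the calculation. The potential stands in for ωB97M-V/def2-TZVPD. Here is what came out for this ring. From the chair the ring goes over to a boat-like form. In the chair, C1 on C2 is equatorial. The ring's puckering amplitude reads 0.55 Å at the saddle point, against 0.56 Å in the chair and 0.69 Å in the boat-like form. At the saddle point the angle sum at N4 comes to 358°; it is about 360° in the chair and about 360° in the boat-like form. At the saddle point the tilt about C9-N4, counted from flat, comes to about 5°. Numbers mean gas-phase electronic energy, counted from the starting minimum. The ring pays a climb of 7.4 kcal/mol to the saddle point. The barrier is that of one initial conformer. For the barrier the forecast stood at 10.0 kcal/mol, 2.6 kcal/mol too high. The second minimum sits 2.5 kcal/mol above the first. The guess for the end minus the start, 5.0 kcal/mol, lay 2.5 kcal/mol too high. The boat-like form faces 4.9 kcal/mol for the reverse step. The step stops before the other chair, which was left out.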